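How far can someone get with this step from the drawn structures alone, and what does the calculation then give for its barrier and its transition state?

Let us begin with what the forecaster had. It could see the structures, the bonds that change, the level, the medium and what was asked, and it saw no number of the calculation. The step as drawn runs `CC[CH:3]=[N+:8]=[N-:1].C/[CH:4]=[CH:2]\C=O>>CC[C@H:3]1[N:8]=[N:1][C@H:4](C)[C@@H:2]1C=O`. As drawn, from left to right, this step is a 1,3-dipolar cycloaddition of a diazo compound to an alkene. Partner A is `CC[CH:3]=[N+:8]=[N-:1]`, which bears N1, C3 and N8, and partner B is `C/[CH:4]=[CH:2]\C=O`, which bears C2 and C4.

Read the drawing first. C3 carries the ethyl group, C4 carries the methyl group, and C2 carries the aldehyde group. Two bonds form, C3-C2 and N1-C4. C2-C4 drops to a single bond, and so does C3-N8. The product is a ring of five atoms: C3, N8, N1, C4 and C2.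

Now the forecaster's reasoning. The forecaster expected C3 to act as the nucleophilic end of the dipole, so the carbon-carbon bond should run ahead of the nitrogen-carbon bond. The forecaster judged C2 to be the less electrophilic of the two alkene carbons. That pairing should give a weaker electronic match than the alternative pairing would. The forecaster thought that this weaker match would raise the barrier somewhat. The cost of bringing two molecules together should then come on top of the electronic barrier. The forecaster assumed that the step would be strongly exergonic, so the transition state should come early. Both forming bonds should still be long there, with the nitrogen-carbon bond the longer of the two.

Now to the calculation, starting with the height of the climb. Unless the sentence names something else, read every energy as free energy (harmonic, 1 atm) at ωB97M-V/def2-TZVP on geometries from B3LYP-D3(BJ)/def2-SVP in the gas phase and every barrier as measured from the separated molecules. The medium is the first thing to settle. At B3LYP-D3(BJ)/def2-SVP, in electronic energy, the SMD (solvation model based on density) continuum model of acetonitrile in place of the gas phase moves the barrier, counted from the separated molecules, by 0.6 kcal/mol: the two values count as about the same. At B3LYP-D3(BJ)/def2-SVP, in electronic energy, the SMD (solvation model based on density) continuum model of toluene in place of the gas phase moves the barrier, counted from the separated molecules, by 0.1 kcal/mol: the two values count as about the same. The choice of functional is the next thing to look at. Keeping the structures of the saddle point and of the minima on both sides as B3LYP-D3(BJ)/def2-SVP gave them, the barrier in free energy (harmonic, 1 atm) above the separated molecules in the gas phase is 22.3 kcal/mol at B3LYP-D3(BJ)/def2-SVP, 23.4 kcal/mol at M06-2X/6-311+G(d,p), 21.2 kcal/mol at PBE0-D3(BJ)/def2-SVP, 25.2 kcal/mol at ωB97X-D/def2-SVP and 24.6 kcal/mol at ωB97M-V/def2-TZVP. The blind forecast of 27.0 kcal/mol for the barrier in free energy (harmonic, 1 atm) above the separated molecules at ωB97M-V/def2-TZVP//B3LYP-D3(BJ)/def2-SVP in the gas phase lies 2.4 kcal/mol over the calculated value. Over the whole step the calculation arrives at a reaction energy of -22.1 kcal/mol at ωB97M-V/def2-TZVP//B3LYP-D3(BJ)/def2-SVP in the gas phase, in free energy (harmonic, 1 atm), between the separate, relaxed molecules of the two sides.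

Next, the geometry of the crossing point. The path has a single stage, and the saddle point has a single imaginary frequency of 413i cm-1. The optimised structure has C3-C2 at 2.27 Å at the transition state. The forecast of 2.20 Å for C3-C2 is 0.07 Å shorter than the calculated value and counts as a hit. For the nitrogen-carbon contact, the same structure has N1-C4 at 2.16 Å. The forecast of 2.45 Å for N1-C4 is 0.29 Å longer than the calculated value. The guess that the nitrogen-carbon bond would be the longer of the two does not hold.

That leaves the look of the transition state, and for this we need a scale. Charges are IAO charges and bond orders are Wiberg bond orders in the IAO basis, at B3LYP-D3(BJ)/def2-SVP. On charge, partner A has given up 0.14 e of charge at the transition state, and partner B has taken up 0.14 e of charge at the transition state. Turning to the new bonds, the bond order of N1-C4 at the transition state, 0.36, is larger than that of C3-C2, 0.30. The guess that the carbon-carbon bond would run ahead does not hold. The neighbouring bonds in the calculation show a bond order of 1.30 for C3-N8 at the transition state, a bond order of 1.47 for C2-C4 and a bond order of 2.23 for N8-N1. Now measure the new bonds against their end points. C3-C2 has covered 31% of the way to its product bond order, and N1-C4 has covered 36% of the way to its product bond order. The pair also has a synchronicity of 0.93 at the transition state. On average the two forming bonds stand at 34% of their change in bond order at the transition state. The blind forecast that the transition state would be early holds: the transition state is early.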